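I start with what the forecaster had. It saw the two structures, the bonds that change, the level and the medium. It saw no number from the calculation. So I begin where it began, with the drawings. I fix the names now. Partner A is `O=[C:6]=[CH:5]Br`, which bears C5 and C6, and partner B is `COC[CH:7]=[O:2]`, which bears O2 and C7. C5 carries the bromine. C6 stands between C5 and an oxygen. C7 is the aldehyde carbon, and it carries the methoxymethyl group. O2 is the aldehyde oxygen. Two bonds form, C5-C7 and C6-O2. C5-C6 drops to a single bond. C7-O2 drops to a single bond. The drawn product holds a four-membered ring.

Now the forecast, step by step. The forecaster reasoned that C6 was the electrophilic centre of partner A and that the bromine on C5 made it more so. It reasoned that O2 was the nucleophile. It thought C5 would turn nucleophilic only once attack at C6 pushed electrons toward it. The forecaster expected C6-O2 to stand close to its final length at the transition state and C5-C7 to stay long. The forecaster reasoned that both partners must distort on the way up. It thought the bromine should ease that climb. The forecaster inferred a barrier height from those two thoughts. The forecaster concluded from the close contact and the long one that the transition state would be central.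

That is the forecast. I turn to the calculation and take the saddle point before anything else. The optimised structure has a single imaginary frequency of 389i cm-1. Next I ask how the path runs. Along the path the bonds change in one stage.

I take the carbon-oxygen contact now. The saddle point holds C6-O2 at 1.76 Å at the transition state. The forecast of 1.75 Å for C6-O2 came out 0.01 Å too short, which counts as a hit. On to the carbon-carbon contact. The same structure holds C5-C7 at 2.34 Å. The forecast of 2.30 Å for C5-C7 came out 0.04 Å too short, which counts as a hit. I need the end points for scale. The path arrives at C6-O2 at 1.37 Å at the product end of the path and C5-C7 at 1.54 Å. So C6-O2 is longer at the transition state than the guess of "close to its final length" suggests, though the numerical forecast was a hit.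

Lengths are one measure, and I want a second one. By bond order is meant the Wiberg bond order in the IAO basis, by charge the IAO charge, at B3LYP-D3(BJ)/def2-SVP. For the new bonds I read C6-O2 with a bond order of 0.45 at the transition state and C5-C7 with a bond order of 0.28. The two old double bonds carry C5-C6 with a bond order of 1.36 and C7-O2 with a bond order of 1.44. I put these on a common scale. C6-O2 stands at 43% of its change in bond order, and C5-C7 stands at 28% of its change in bond order. On average the two forming bonds stand at 36% of their change in bond order. The pair has a synchronicity of 0.79 at the transition state. Where on the path does the saddle point sit? The blind forecast that the transition state would be central does not hold: the transition state is early.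

I go back to the imaginary mode and split it between the two new bonds. C6-O2 makes up 74% of the stretching of the two forming bonds in the imaginary mode, and C5-C7 makes up 26% of the stretching of the two forming bonds in the imaginary mode.

Which way does charge move between the partners? Partner B has given up 0.07 e of charge at the transition state, and partner A has taken up 0.07 e of charge at the transition state.

Now the energies. Energies are given in electronic energy at ωB97M-V/def2-TZVP//B3LYP-D3(BJ)/def2-SVP in the gas phase, unless something else is named, and a barrier is counted from the separated molecules. Which orbital pair lies closer? The gap from the HOMO of partner B to the LUMO of partner A at B3LYP-D3(BJ)/def2-SVP, 4.6 eV, is smaller than the gap from the HOMO of partner A to the LUMO of partner B at B3LYP-D3(BJ)/def2-SVP, 5.5 eV. I settle the overall step next. It comes to a -39.4 kcal/mol reaction energy in electronic energy between the separate, relaxed molecules of the two sides at ωB97M-V/def2-TZVP//B3LYP-D3(BJ)/def2-SVP in the gas phase.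

One question remains, the height of the climb. With the saddle point and the minima on both sides kept as optimised at B3LYP-D3(BJ)/def2-SVP, the barrier in electronic energy above the separated molecules in the gas phase comes to 13.4 kcal/mol at B3LYP-D3(BJ)/def2-SVP, 16.8 kcal/mol at B3LYP/6-31G(d), 18.1 kcal/mol at M06-2X/def2-TZVP, 18.5 kcal/mol at ωB97X-D/def2-TZVP and 17.1 kcal/mol at ωB97M-V/def2-TZVP. The blind forecast of 28.0 kcal/mol for the barrier in electronic energy above the separated molecules at ωB97M-V/def2-TZVP//B3LYP-D3(BJ)/def2-SVP in the gas phase came out 10.9 kcal/mol too high.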